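The forecaster could see the drawn structures, the bonds that change, and the level and medium asked about. Energies, lengths and bond orders were hidden from it.

What do the structures say by themselves? The reactant `CCC[C@H:1]([CH3:5])[N+:8](C)(C)[O-:3]` carries a formally positive N8 bonded to a formally negative O3, and N8 is attached to C1. The neighbouring methyl carbon C5 bears H5. On the way to `[CH2:5]=[CH:1]CCC` and `C[N:8](C)[OH:3]`, H5-O3 forms. H5-C5 breaks, and C1-N8 breaks. C5-C1 rises to a double bond.

How high would the barrier be? The forecaster reasoned that the oxygen was a weak base and that the hydrogen sat on an unactivated methyl group. It reasoned that the bond from carbon to hydrogen would therefore have to stretch considerably before the oxygen could take the hydrogen. The forecaster thought that the substituents on C1 would help the developing double bond only slightly, since the alkene would be monosubstituted. The barrier was expected to be one that mild heating would overcome.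

Where would the hydrogen stand at the saddle point? The forecaster pictured the hydrogen transfer as the dominant motion. It expected H5 to lie roughly midway between carbon and oxygen, and it expected the forming bond to be slightly longer than the breaking one. The forecaster judged that reactant and product character would be in balance, so its guess for the position of the transition state was central.

Now the geometry from the calculation, starting with the new bond to oxygen. The optimised saddle point has an H5-O3 distance of 1.28 Å at the transition state, on the way to an H5-O3 distance of 0.97 Å at the product end of the path. On this length, the blind forecast of 1.30 Å for H5-O3 at the transition state came out 0.02 Å too long, which counts as a hit.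

Next comes the bond that gives the hydrogen up. It starts from an H5-C5 distance of 1.10 Å at the reactant end of the path and stands as an H5-C5 distance of 1.33 Å at the transition state. The forecast of 1.32 Å for H5-C5 came out 0.01 Å too short, which counts as a hit.

The remaining breaking bond links carbon and nitrogen. The path begins with a C1-N8 distance of 1.55 Å at the reactant end of the path, and the saddle point shows a C1-N8 distance of 2.13 Å at the transition state.

What does the climb cost? A convention is needed before any energy: unless something else is named, an energy here is a free energy (harmonic, 1 atm) at PBE0-D3(BJ)/def2-TZVP on geometries from B3LYP-D3(BJ)/def2-SVP in the gas phase, and a barrier is counted from the minimum at the reactant end of the path. The choice of functional can be looked at as well: keeping the structures of the saddle point and of the minima on both sides as B3LYP-D3(BJ)/def2-SVP gave them, the barrier in free energy (harmonic, 1 atm) above the minimum at the reactant end of the path in the gas phase is 13.0 kcal/mol at B3LYP-D3(BJ)/def2-SVP, 15.9 kcal/mol at B3LYP/6-31G(d), 22.8 kcal/mol at M06-2X/6-311+G(d,p), 17.6 kcal/mol at ωB97X-D/def2-SVP and 17.7 kcal/mol at PBE0-D3(BJ)/def2-TZVP. Regarding that energy, the blind forecast of 28.0 kcal/mol for the barrier in free energy (harmonic, 1 atm) above the minimum at the reactant end of the path at PBE0-D3(BJ)/def2-TZVP//B3LYP-D3(BJ)/def2-SVP in the gas phase came out 10.3 kcal/mol too high. Across the whole step the calculation finds a reaction energy of -4.3 kcal/mol in free energy (harmonic, 1 atm) between the minima at the two ends of the path at PBE0-D3(BJ)/def2-TZVP//B3LYP-D3(BJ)/def2-SVP in the gas phase.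

How far have the bonds come at the top? One definition comes beforehand: by bond order is meant the Wiberg bond order in the IAO basis, by charge the IAO charge, at B3LYP-D3(BJ)/def2-SVP. For the hydrogen transfer, H5-O3 has covered 48% of the way to its product bond order at the transition state, and H5-C5 has covered 49% of the way to its product bond order. For the bond to nitrogen, C1-N8 has covered 57% of the way to its product bond order. The carbon-carbon link appears as C5-C1 with a bond order of 1.35. Over the set, on average the three forming and breaking bonds stand at 51% of their change in bond order. As to the place of the saddle point on the path, the blind forecast that the transition state would be central holds: the saddle point is central.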